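Which bonds have to be made and broken between the labelled atoms of `C[C:9](=[CH2:4])[CH-:7][N+:1](c1ccccc1F)=[CH2:2]>>C[C:9]1=[CH:7][N:1](c2ccccc2F)[CH2:2][CH2:4]1`? As drawn, from left to right, this step is a 1,5-electrocyclisation of a C-vinyl azomethine ylide. C2-C4 is the bond you have to make, a new bond between the two methylene ends of the reactant, and the drawing shows no bond broken outright. What is the reactant, then? It is an open chain with C4, C9, C7, N1 and C2 in a row, a formal positive charge on N1 and a formal negative charge on C7. You see C4 double-bonded to C9 and N1 double-bonded to C2, with single bonds from C9 to C7 and from C7 to N1. What sits on that chain? C9 carries a methyl group, C7 one hydrogen, and N1 an ortho-fluorophenyl group. And the product? It is a neutral five-membered ring of four carbons and one nitrogen, running N1, C2, C4, C9, C7 and back to N1, with no formal charges. What else can you read from the drawing? C7-C9 rises to a double bond, N1-C2 drops to a single bond, and C9-C4 drops to a single bond. The energies are electronic, in the gas phase; the geometries come from B3LYP-D3(BJ)/def2-SVP and stay the same at both levels; by reaction energy is meant the difference between the reactant and the product, each at its lowest located minimum. At B3LYP-D3(BJ)/def2-SVP this step's reaction energy is -45.7 kcal/mol; at B3LYP-D3(BJ)/def2-TZVP it is -41.4 kcal/mol; that is a shift of +4.3 kcal/mol. Over 124 counted steps of this class, the median shift is +2.9 kcal/mol and eight of ten fall between +2.3 kcal/mol and +3.9 kcal/mol; this step is among those counted and lies over that span. As to a further step of the class, its reaction energy at B3LYP-D3(BJ)/def2-SVP plus 2.9 kcal/mol stands for the one at B3LYP-D3(BJ)/def2-TZVP, usually to within 1.0 kcal/mol (how far that span reaches from its median); such a margin covers the move from one level to the other and says nothing of the error left at the second. For this step the rule yields -45.7 kcal/mol plus 2.9 kcal/mol, that is -42.8 kcal/mol, against -41.4 kcal/mol at B3LYP-D3(BJ)/def2-TZVP, 1.4 kcal/mol away, outside the margin.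

How often such an estimate holds was counted on some computed cases of the class; for further cases it may hold less often.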